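How close does the carbonyl oxygen have to come to the methylene end of this molecule before the ring is over its barrier? Let us put the step on the board: `C[N+:7](=[CH2:2])[C-:4](C(F)(F)F)[C:1](C(F)F)=[O:9]>>C[N:7]1[CH2:2][O:9][C:1](C(F)F)=[C:4]1C(F)(F)F`. As drawn, from left to right, this step is a ring closure of an acyl azomethine ylide to a 4-oxazoline.

We read the left side atom by atom. N7 carries a methyl group and the formal positive charge, and it is double-bonded to C2, a methylene end with two hydrogens. N7 is also joined to C4, which carries the formal negative charge and a trifluoromethyl group. C4 is bonded to C1, the carbonyl carbon, and C1 bears a difluoromethyl group and the double bond to O9. The right side is a five-membered ring with one nitrogen and one oxygen in it, and neither formal charge remains.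

Now we go through the changes. C2-O9 is the new bond, and it closes the ring. N7-C2 drops to a single bond. C1-O9 drops to a single bond as well. C4-C1 rises to a double bond. The two fluorinated groups stay on C4 and C1, right on atoms of the changing framework.

That leaves us with some open questions. How long is the new bond at the transition state? How far has it come, and where do the neighbouring bonds stand by then? What happens to the charge on each end of the new bond on the way there?

We take the length first. The optimised transition state has C2-O9 at 2.03 Å at the transition state, set against C2-O9 at 1.45 Å at the product end of the path.

A word on terms: by bond order is meant the Wiberg bond order in the IAO basis, by charge the IAO charge, at B3LYP-D3(BJ)/def2-SVP. C2-O9 stands at 33% of its change in bond order at the transition state, with a C2-O9 bond order of 0.38. Around the new bond, the same structure holds a C4-C1 bond order of 1.44, an N7-C2 bond order of 1.45 and a C1-O9 bond order of 1.41.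

Now the two ends of the new bond. At the methylene end we find -0.16 e on C2 at the reactant end of the path and -0.02 e on C2 at the transition state. At the oxygen end we find -0.48 e on O9 at the reactant end of the path and -0.45 e on O9 at the transition state.

Where does all this place the transition state between the two ends? The saddle point is early, and the path has a single stage.

That brings us to the energies. How high is the barrier, and where does the step end? From here on, unless the sentence names something else, read every energy as free energy (low modes after Grimme, 1 M) at ωB97M-V/def2-TZVP on geometries from B3LYP-D3(BJ)/def2-SVP in the gas phase and every barrier as measured from the minimum at the reactant end of the path. The climb to the saddle point comes to a 2.9 kcal/mol barrier at ωB97M-V/def2-TZVP//B3LYP-D3(BJ)/def2-SVP in the gas phase, in free energy (low modes after Grimme, 1 M), above the minimum at the reactant end of the path. The step closes with a reaction energy of -13.2 kcal/mol at ωB97M-V/def2-TZVP//B3LYP-D3(BJ)/def2-SVP in the gas phase, in free energy (low modes after Grimme, 1 M), between the minima at the two ends of the path.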